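Let us start with what stands on the board. The azide `C=CC[N:2]=[N+:6]=[N-:1]` carries an allyl group on N2; N6 sits in the middle with the formal positive charge, and N1 is the free end with the formal negative charge. The alkyne `C[C:4]#[C:5]Br` has a methyl group on C4 and a bromine atom on C5. In the product `C=CC[n:2]1[n:6][n:1][c:5](Br)[c:4]1C` we read a five-membered ring made of three nitrogen atoms and two carbon atoms. N2 still bears the allyl group, C4 next to it still bears the methyl group, and C5 keeps the bromine.

So two new bonds are needed. N2-C4 forms, and N1-C5 forms. The allyl-bearing nitrogen thus meets the methyl-bearing carbon, and the free end of the azide meets the brominated carbon. The triple bond drawn between the two alkyne carbons becomes part of the ring, and the vinyl end of the allyl group stays as it is drawn.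

Now we need energies, and a convention for them: barriers are counted from the separated molecules; unless something else is named they are given in electronic energy, in the gas phase, at B3LYP-D3(BJ)/def2-SVP. The saddle point and the minima on both sides were optimised at B3LYP-D3(BJ)/def2-SVP; the other two levels are single points on those structures.

What do we want to know? How high is the climb from the two separate molecules to the saddle point at the level of the geometries? What does B3LYP/def2-SVP make of it, and what does M06-2X/def2-TZVP? How many kilocalories lie between one answer and another?

We take the barriers before anything else, beginning with the level of the geometries. In the calculation, keeping the structures of the saddle point and of the minima on both sides as B3LYP-D3(BJ)/def2-SVP gave them, the barrier in electronic energy above the separated molecules in the gas phase is 15.1 kcal/mol at B3LYP-D3(BJ)/def2-SVP, 23.0 kcal/mol at B3LYP/def2-SVP and 23.3 kcal/mol at M06-2X/def2-TZVP.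

The reaction energies come next, in the same order of levels. For the ring closure we find a reaction energy in electronic energy between the separate, relaxed molecules of the two sides at B3LYP-D3(BJ)/def2-SVP in the gas phase that comes to -78.1 kcal/mol. The second level gives a reaction energy in electronic energy between the separate, relaxed molecules of the two sides at B3LYP/def2-SVP//B3LYP-D3(BJ)/def2-SVP in the gas phase that comes to -70.2 kcal/mol. The third level yields a reaction energy in electronic energy between the separate, relaxed molecules of the two sides at M06-2X/def2-TZVP//B3LYP-D3(BJ)/def2-SVP in the gas phase that comes to -74.7 kcal/mol.

Now the shifts of the barrier against the level of the geometries. In electronic energy in the gas phase, the change from B3LYP-D3(BJ)/def2-SVP to B3LYP/def2-SVP//B3LYP-D3(BJ)/def2-SVP raises the barrier, counted from the separated molecules, by 7.9 kcal/mol. In electronic energy in the gas phase, the change from B3LYP-D3(BJ)/def2-SVP to M06-2X/def2-TZVP//B3LYP-D3(BJ)/def2-SVP raises the barrier, counted from the separated molecules, by 8.2 kcal/mol.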